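Look at what is drawn before anything else: `O[C:9](O)=[N:3][C:7]#[CH:8]>>O[C:9](O)=[CH:8][C:7]#[N:3]`. On the left you have a chain. A carbon that carries two hydroxyl groups, C9, is doubly bonded to a nitrogen, N3. That nitrogen is singly bonded to C7, and C7 is triply bonded to the terminal carbon C8, which carries the one hydrogen of the alkyne. On the right the same dihydroxy carbon is doubly bonded to C8, and C7 now ends the chain as the carbon of a cyano group with N3. What has to happen? C9-N3 breaks and C9-C8 forms. The three-atom unit N3, C7, C8 stays joined throughout, and C9 changes the end to which it is attached. At the transition state the reacting atoms C9, N3, C7 and C8 form a ring of four atoms.

Now ask what sits on these four atoms along the way. You have three places to look at: the two ends of the path and the transition state between them.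

Atom by atom, the IAO charge, at B3LYP-D3(BJ)/def2-SVP, in e at the reactant end of the path, then at the transition state, then at the product end: C9 0.56, 0.60, 0.46; N3 -0.38, -0.40, -0.27; C7 0.05, 0.22, 0.11; C8 -0.32, -0.37, -0.36.

Which atom stands out? It is the middle carbon of the three-atom unit, the one bonded to both N3 and C8 in either drawing and never bonded to C9: C7 is more positive at the transition state than at either end of the path: by 0.17 e than at the reactant end, by 0.11 e than at the product end. And what of the four atoms as a set? Here the calculation finds that taken together, the labelled atoms bear more charge, whatever its sign, at the transition state than at either end of the path.

Next come the bonds. Two of them are made or broken as drawn, and two others, C7-N3 and C8-C7, are the inner bonds of the unit that stays joined. How far has each come when the ring of four is reached?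

Reactant end of the path, transition state, product end: in that order, the Wiberg orders (IAO basis, at B3LYP-D3(BJ)/def2-SVP) of the bonds that change: C9-C8 0.09, 0.58, 1.54; C9-N3 1.55, 0.72, 0.08; C7-N3 1.22, 1.69, 2.77; C8-C7 2.69, 1.62, 1.15.

You will want to know which of the two bonds at C9 has gone further, the one to nitrogen or the one to the terminal carbon. In the computed bond orders, of the bonds that form or break, C9-N3, which breaks, has come furthest at the transition state, 57% of its change in bond order, and C9-C8, which forms, least, 33%. How evenly do these two bonds at the dihydroxy carbon run? One figure measures that: the synchronicity at the transition state is 0.74: it is counted only over the bonds that form or break (C9-C8 and C9-N3), not over those that only change their order, and 1 would mean that all of them have gone through the same share of their change in bond order.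

One question is left, and it is the height of the saddle point. For this step the calculation gives a barrier of 75.3 kcal/mol in electronic energy above the minimum at the reactant end of the path at ωB97M-V/def2-TZVP//B3LYP-D3(BJ)/def2-SVP in the gas phase.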